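The structures come first: `C[C:9](=O)[C:5]1(C2CCC2)[CH:8]=[CH:4][CH:6]=[CH:1]1>>C[C:9](=O)[C@H:8]1[C:5](C2CCC2)=[CH:1][CH:6]=[CH:4]1`. Seeing them, the forecaster thought that the acetyl group would be an unusually good migrating group. As drawn, from left to right, this step is a [1,5]-sigmatropic shift of an acyl group around a cyclopentadiene ring.

What can be read off the drawing before any energy is asked for? C9 is the carbonyl carbon of the acetyl group. In the reactant it sits on C5, the ring carbon that also bears the cyclobutyl group, and the five-membered ring has its double bonds between C8 and C4 and between C6 and C1. In the product C9 sits on C8, and C5 keeps the cyclobutyl group and gains a double bond to C1. So C9-C8 forms and C9-C5 breaks, while in the ring as drawn C5-C1 and C4-C6 rise to double bonds and C8-C4 and C6-C1 drop to single bonds.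

The forecaster reasoned that the carbonyl pi system would lie roughly parallel to the ring pi system at the transition state. It argued that the carbonyl could then accept electron density from the diene fragment during the shift. The forecaster concluded that this extra stabilisation would bring the barrier well below what a migrating alkyl group would need. It also thought that the product should be somewhat more stable than the reactant, since the cyclobutyl group would end on a trigonal, conjugated carbon. Such a bias should pull the transition state a little toward the reactant side and leave C9-C5 slightly shorter than C9-C8. The forecaster judged the shift across adjacent ring carbons to be nearly symmetric by nature. The acetyl carbon should therefore bridge C5 and C8 almost evenly, in a central transition state.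

That is a chain of claims, and each link can be tested. Three things have to be known: how long the two changing bonds are at the transition state, how far they have come, and how high the climb is.

Take the bond that breaks, and ask where it starts and where it stands at the top. The calculation begins from C9-C5 measuring 1.56 Å at the reactant end of the path, and the optimised structure at the top has C9-C5 measuring 1.93 Å at the transition state. The forecast of 2.12 Å for C9-C5 proved 0.19 Å too long.

What of the new bond, measured against its finished form? The far end of the step has C9-C8 measuring 1.54 Å at the product end of the path, and the top of the path has C9-C8 measuring 1.92 Å at the transition state. The forecast of 2.20 Å for C9-C8 proved 0.28 Å too long. C9-C8 at the transition state, 1.92 Å, and C9-C5, 1.93 Å, are about the same.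

Lengths alone leave open how much bonding these two links carry, so bond orders are needed next. Bond orders are Wiberg bond orders in the IAO basis and charges are IAO charges, at B3LYP-D3(BJ)/def2-SVP. The computed structure carries C9-C8 with a bond order of 0.42 at the transition state and C9-C5 with a bond order of 0.42.

And the ring, where four bonds have to change their character? The same structure has C5-C1 with a bond order of 1.30 and C4-C6 with a bond order of 1.42. Beside them stand C8-C4 with a bond order of 1.35 and C6-C1 with a bond order of 1.45.

How far along the way does all this put the top of the path? C9-C8 has made 44% of its change in bond order. C9-C5 has made 55% of its change in bond order. On average the two forming and breaking bonds stand at 49% of their change in bond order. The blind forecast that the transition state would be central holds: this is a central transition state.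

Does anything interrupt the passage from one end to the other? The path runs in one stage.

One question remains, and it needs a stated convention before it can be answered. The setting, unless another is named: electronic energy, ωB97M-V/def2-TZVP//B3LYP-D3(BJ)/def2-SVP, the gas phase, with a barrier measured from the minimum at the reactant end of the path. For the step as a whole the calculation has a reaction energy that comes to -2.3 kcal/mol between the minima at the two ends of the path, in electronic energy at ωB97M-V/def2-TZVP//B3LYP-D3(BJ)/def2-SVP in the gas phase. How high is the climb between those two ends? On the way stands a 22.0 kcal/mol barrier above the minimum at the reactant end of the path, in electronic energy at ωB97M-V/def2-TZVP//B3LYP-D3(BJ)/def2-SVP in the gas phase. The blind forecast of 19.0 kcal/mol for the barrier in electronic energy above the minimum at the reactant end of the path at ωB97M-V/def2-TZVP//B3LYP-D3(BJ)/def2-SVP in the gas phase proved 3.0 kcal/mol too low.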